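`CO[B:5](OC)[CH2:2]/[CH:3]=[CH:8]/C.C[CH:6]=[O:9]`

The ring of six atoms in which the bonds change runs from B5 through C2, C3, C8, C6 and O9 back to B5 in `CO[B:5](OC)[CH2:2]/[CH:3]=[CH:8]/C.C[CH:6]=[O:9]>>CO[B:5](OC)[O:9][C@H:6](C)[C@@H:8](C)[CH:3]=[CH2:2]`. Four of these atoms belong to the allylic boronate: boron B5 bears two methoxy groups and the allylic chain, whose methylene end C2 is joined through C3 to the alkene carbon C8. C8 carries a methyl group and a hydrogen, and C3 carries a single hydrogen. The remaining two ring atoms, C6 and O9, are the carbonyl group of acetaldehyde, in which C6 carries a methyl group and a hydrogen. At boron, B5-O9 forms and C2-B5 breaks, which detaches the allylic chain from B5. Between the two molecules, C8-C6 forms as the new carbon-carbon link. Inside the chain, C8-C3 drops to a single bond and C3-C2 rises to a double bond, and O9-C6 drops to a single bond. What is new in the product is a chain with neighbouring stereocentres at C6 and C8, a terminal vinyl group on C8, and a boron atom bearing three oxygens, O9 among them. The numbers of 37 reactions of our own computing, each, as drawn, an allylboration of an aldehyde, stand together on a card (a summary in numbers, counted over reactions of one class) of this reaction's class; they all pair 2-allyl-1,3,2-dioxaborolane with an aliphatic aldehyde, or a dimethyl allylic boronate with an aliphatic aldehyde or oxazole-2-carbaldehyde; where a reaction has more than one path, the card counts the one that passes through a boat-shaped saddle point. A barrier counts from the separated molecules; all energies are electronic, at ωB97M-V/def2-TZVP//B3LYP-D3(BJ)/def2-SVP in the gas phase. Eight of ten barriers of the card lie between 9.1 kcal/mol and 14.3 kcal/mol; the median is 11.7 kcal/mol. For a member left out, the estimate by the others' median lies 1.8 kcal/mol from its calculated barrier on the mean; it comes within two kcal/mol for 62% of the members. This reaction's own estimate, made without it, is 11.7 kcal/mol. The barrier that the calculation finds for this reaction is 14.0 kcal/mol. Of the card's barriers eight in ten fill a range, and this one lies inside it. The estimate missed by 2.3 kcal/mol, too low; that is larger than the card's mean error of 1.8 kcal/mol. At the saddle point, the card has C8-C6 between 2.22 Å and 2.38 Å in eight of ten reactions and estimates 2.28 Å; calculated: 2.25 Å; the card has B5-O9 between 1.52 Å and 1.62 Å in eight of ten reactions and estimates 1.57 Å; calculated: 1.56 Å; the card has C2-B5 between 1.72 Å and 1.81 Å in eight of ten reactions and estimates 1.77 Å; calculated: 1.78 Å.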